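Here is the drawing to work from: `COC(=O)C[N+:9](=[CH2:4])[O-:2].Fc1cc(F)cc([C:7]#[CH:3])c1>>COC(=O)C[N:9]1[CH2:4][C:7](c2cc(F)cc(F)c2)=[CH:3][O:2]1`. Take the left partner first, `[CH2:4]=[N+:9]([O-:2])CC(=O)OC`. N9 carries three things: the oxygen O2, which bears the formal minus charge, the methylene end C4, joined to N9 by a double bond, and a methylene linker that leads to the methyl ester group. N9 itself bears the formal plus charge. The ester group sits one carbon away from N9, and C4 has two hydrogens and no other group. Now the right partner, `[CH:3]#[C:7]c1cc(F)cc(F)c1`. C7 and C3 are the two alkyne carbons. C3 is the terminal one and carries a hydrogen, while C7 carries the benzene ring with its two fluorine atoms, both meta to the alkyne.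

The step drawn here, read from left to right, is a 1,3-dipolar cycloaddition of a nitrone to an alkyne.

Reading across the arrow, two bonds form: C4-C7 and O2-C3. C4 ends up on the carbon that holds the benzene ring, and O2 on the terminal carbon. C4-N9 drops to a single bond. C7-C3 is drawn triple on the left and double on the right. The product as drawn has a five-membered ring, with N9 and O2 bonded to each other inside it and the ester side chain on N9.

Now the calculation. Unless something else is named, an energy here is an electronic energy at B3LYP-D3(BJ)/def2-SVP in the gas phase and a barrier is counted from the complex of the two partners. Bond orders are Wiberg bond orders in the IAO basis.

The pairs of atoms to watch are C4 with C7 and O2 with C3. Once 26% of the stretch of the path in which the bonds change lies behind, the electronic energy at B3LYP-D3(BJ)/def2-SVP in the gas phase has come to 12.9 kcal/mol above the complex of the two partners; C4-C7 measures 2.45 Å (bond order 0.16), O2-C3 measures 2.17 Å (0.21).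

Where does the transition state lie? The transition state comes at 40% of the stretch of the path in which the bonds change. How far have the two new bonds come there? At the transition state the two forming bonds stand, on average, at 30% of their change in bond order; under 40% counts as early and over 60% as late, so it is early; the per cent of the stretch measures something else, the place on the way. Which of the two, C4-C7 or O2-C3, stands further on at that point? At the transition state, O2-C3 and C4-C7 are about equally far along. And how high is the transition state? The climb comes out as a barrier of 14.7 kcal/mol above the complex of the two partners, in electronic energy at B3LYP-D3(BJ)/def2-SVP in the gas phase. Beside it stands a barrier of 17.4 kcal/mol above the complex of the two partners, in electronic energy at ωB97M-V/def2-TZVP//B3LYP-D3(BJ)/def2-SVP in the gas phase.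

Do C4-C7 and O2-C3 change together or one after the other? Along the path C4-C7 and O2-C3 change together. C4-C7 has made half of its change by 54% of the stretch of the path in which the bonds change, and O2-C3 has made half of its change by 54% of that stretch. The path has a single stage.

On the other side of the barrier, C4-C7 and O2-C3 are the bonds to watch once more: once 98% of the stretch of the path in which the bonds change lies behind, the electronic energy at B3LYP-D3(BJ)/def2-SVP in the gas phase has come to 34.0 kcal/mol below the complex of the two partners; C4-C7 measures 1.58 Å (bond order 0.95), O2-C3 measures 1.42 Å (1.02). At 98% of that stretch the path is not yet at its end: the energy there lies 10.5 kcal/mol above the minimum at the product end of the path. For the whole step the calculation gives a reaction energy that comes to -44.5 kcal/mol between the minima at the two ends of the path, in electronic energy at B3LYP-D3(BJ)/def2-SVP in the gas phase.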